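Start with what sits on the reacting atoms in `C[C:5](=[CH2:6])[C:8](F)=[CH2:4].c1coc(C[CH:2]=[O:3])n1>>C[C:5]1=[C:8](F)[CH2:4][O:3][C@@H:2](Cc2ncco2)[CH2:6]1`. C4 and C6 are the two methylene ends of the diene. C8, next to C4, carries the fluorine, and C5, next to C6, carries the methyl group. On the other partner, C2 is the aldehyde carbon with O3 on it, and a methylene group links C2 to the oxazole ring.

The step drawn here, read from left to right, is a hetero-Diels-Alder reaction of a diene with a heterodienophile.

Two bonds form, C6-C2 and C4-O3, and the product carries a ring of six atoms. C2-O3, C4-C8 and C5-C6 each drop to a single bond. C5-C8 rises to a double bond, and that bond carries the methyl group and the fluorine.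

How hard should that be? The forecaster reasoned that an aldehyde with no Lewis acid would be a weak partner for a diene. It mistakenly thought the carbonyl pi bond would be only weakly polarized, though that bond is strongly polarized toward oxygen even with no Lewis acid. The forecaster judged that the methyl group would add a little electron density and that the fluorine would withdraw some, so the diene should end up roughly neutral. It expected a barrier above that of an all-carbon cycloaddition with comparable groups.

For the energy of the whole step, the forecaster reasoned that two pi bonds would be traded for two new sigma bonds. It expected the strong carbon-oxygen pi bond to make the step give off less energy than a hydrocarbon case would. It also thought the new carbon-oxygen sigma bond would be strong, and it expected a clearly downhill step.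

Now to the calculation. Unless the sentence names something else, read every energy as electronic energy at ωB97M-V/def2-TZVP on geometries from B3LYP-D3(BJ)/def2-SVP in the gas phase and every barrier as measured from the separated molecules.

The climb to the saddle point comes out as a 25.0 kcal/mol barrier at ωB97M-V/def2-TZVP//B3LYP-D3(BJ)/def2-SVP in the gas phase, in electronic energy, above the separated molecules. On the height of that climb, the blind forecast of 27.0 kcal/mol for the barrier in electronic energy above the separated molecules at ωB97M-V/def2-TZVP//B3LYP-D3(BJ)/def2-SVP in the gas phase lies 2.0 kcal/mol over the calculated value and counts as a hit.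

Keep the structures and change the method, and the figures spread out: one set of structures, the saddle point and the minima on both sides as optimised at B3LYP-D3(BJ)/def2-SVP, gives a barrier in electronic energy above the separated molecules in the gas phase of 18.2 kcal/mol at B3LYP-D3(BJ)/def2-SVP, 24.2 kcal/mol at M06-2X/6-311+G(d,p), 25.8 kcal/mol at M06-2X/def2-TZVP, 23.8 kcal/mol at ωB97X-D/6-311+G(d,p) and 25.0 kcal/mol at ωB97M-V/def2-TZVP. Each one can be set against the method that made the geometries. Taking the pairs in turn, with B3LYP-D3(BJ)/def2-SVP as the reference, M06-2X/6-311+G(d,p)//B3LYP-D3(BJ)/def2-SVP gives a barrier, counted from the separated molecules, that is 6.0 kcal/mol higher, in electronic energy in the gas phase. Likewise, with B3LYP-D3(BJ)/def2-SVP as the reference, M06-2X/def2-TZVP//B3LYP-D3(BJ)/def2-SVP gives a barrier, counted from the separated molecules, that is 7.6 kcal/mol higher, in electronic energy in the gas phase. The third pair runs the same way: with B3LYP-D3(BJ)/def2-SVP as the reference, ωB97X-D/6-311+G(d,p)//B3LYP-D3(BJ)/def2-SVP gives a barrier, counted from the separated molecules, that is 5.6 kcal/mol higher, in electronic energy in the gas phase.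

Where does the step lead? The path closes with a -25.4 kcal/mol reaction energy at ωB97M-V/def2-TZVP//B3LYP-D3(BJ)/def2-SVP in the gas phase, in electronic energy, between the minima at the two ends of the path. The same two ends give a -23.8 kcal/mol reaction energy at B3LYP-D3(BJ)/def2-SVP in the gas phase, in electronic energy, between the minima at the two ends of the path. The free partners and the free product give a -28.3 kcal/mol reaction energy at ωB97M-V/def2-TZVP//B3LYP-D3(BJ)/def2-SVP in the gas phase, in electronic energy, between the separate, relaxed molecules of the two sides. The blind forecast of -24.0 kcal/mol for the reaction energy in electronic energy between the separate, relaxed molecules of the two sides at ωB97M-V/def2-TZVP//B3LYP-D3(BJ)/def2-SVP in the gas phase lies 4.3 kcal/mol over the calculated value.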